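In formamide, `N[CH:9]=[O:6]`, the carbonyl carbon C9 carries an amino group and a hydrogen atom, and it is doubly bonded to the oxygen O6. In ethylmethylamine, `CNC[CH3:8]`, the reacting atom C8 is the methyl end of the ethyl group: it carries three hydrogens, H8 among them, and is joined to a methylene carbon, which is bonded to the nitrogen of the methylamino group. The whole step is drawn as `N[CH:9]=[O:6].CNC[CH3:8]>>CNC[CH2:8][CH:9](N)[OH:6]`. Its class: steps of two public data sets, computed anew, in which bonds between the same elements form, break and change their order in the same pattern. Four bonds change between the named atoms. The C8-H8 bond breaks, and H8 ends on the carbonyl oxygen, where the O6-H8 bond forms. C8 binds to the carbonyl carbon, and the new C9-C8 bond links the two molecules. The C9-O6 bond drops to a single bond. At the saddle point the reacting atoms C9, C8, H8 and O6 form a ring of four atoms. The two nitrogen atoms take part in none of these changes: the amino group stays on C9, and the nitrogen of the methylamino group keeps its methyl group, its hydrogen and its methylene neighbour. The product, `CNC[CH2:8][CH:9](N)[OH:6]`, holds a new carbon-carbon bond and a new hydroxyl group: C9 now bears the hydroxyl group, the amino group, one hydrogen and the chain through C8, and C8 is a methylene carbon with two hydrogens. Counted from the separated molecules: electronic energies, gas phase, geometries from B3LYP-D3(BJ)/def2-SVP throughout. The barrier of this step: 77.2 kcal/mol at M06-2X/def2-TZVP; 76.9 kcal/mol at ωB97M-V/def2-TZVP; the move, -0.3 kcal/mol. Its class, 89 steps computed alike, has a median of +0.6 kcal/mol for that change, with eight of ten from -0.9 kcal/mol to +1.2 kcal/mol: this step lies inside that span. The barrier at M06-2X/def2-TZVP with the class's median added came within 1.5 kcal/mol of the barrier at ωB97M-V/def2-TZVP in eight of ten or more of these steps: allow for as much on a next step of the class. For this step too the sum came within the allowance: 77.8 kcal/mol, 0.9 kcal/mol from its barrier at ωB97M-V/def2-TZVP; taken as it is, the barrier at M06-2X/def2-TZVP misses that at ωB97M-V/def2-TZVP by 0.3 kcal/mol; this step is itself among the 89 steps counted.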